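Which groups sit on the reacting atoms of `C1C[C:8](=[CH2:5])[C:3]1=[CH2:9].CC[C:6](C)=[S:1]>>CC[C@@:6]1(C)[CH2:9][C:3]2=[C:8](CC2)[CH2:5][S:1]1`?

The diene `[CH2:9]=[C:3]1CC[C:8]1=[CH2:5]` ends in two methylene carbons, C5 and C9, each bearing two hydrogens and nothing else. C5 is double-bonded to C8 and C9 to C3, and C3 and C8 are neighbours in a four-membered carbon ring whose two other members are methylene groups. The thiocarbonyl compound `CC[C:6](C)=[S:1]` carries a methyl group and an ethyl group at C6, which is double-bonded to S1.

The step drawn here, read from left to right, is a hetero-Diels-Alder reaction of a diene with a thiocarbonyl compound.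

Which bonds change? C9-C6 forms and C5-S1 forms. C3-C8 rises to a double bond, while C9-C3, C8-C5 and C6-S1 each drop to a single bond.

What is new in the product `CC[C@@:6]1(C)[CH2:9][C:3]2=[C:8](CC2)[CH2:5][S:1]1`? A six-membered ring holding one sulfur atom now shares the C3-C8 bond with the four-membered ring. C6 bears the methyl group, the ethyl group, C9 and S1, and S1 is bonded to C5 and C6.

Counted from the separated molecules: electronic energies, gas phase, geometries from B3LYP-D3(BJ)/def2-SVP throughout.

This step's barrier reads 11.8 kcal/mol at M06-2X/def2-TZVP and 13.2 kcal/mol at ωB97M-V/def2-TZVP, a move by +1.4 kcal/mol. The 148 steps of its class computed alike show +0.6 kcal/mol in the median for that change, eight of ten between -0.5 kcal/mol and +1.2 kcal/mol: this step lies over the upper end of that span. Here the allowance outweighs the class's median move, +0.6 kcal/mol; on a next step computed alike the M06-2X/def2-TZVP barrier and the class's median together estimate the barrier that ωB97M-V/def2-TZVP would give, allowance 1.1 kcal/mol: among the steps counted the allowance covered eight of ten or more. On this step itself the barrier at M06-2X/def2-TZVP lies 1.4 kcal/mol from the one at ωB97M-V/def2-TZVP; the median added brings it to 12.4 kcal/mol, 0.8 kcal/mol away: within the allowance; the allowance is the greater distance from the median to an end of the span, so a step past the end nearer the median may still lie within it. This step is not among the 148 steps counted.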